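`[CH3:8][OH:5].CC(C)[N:3]=[CH2:4]>>[CH2:8]=[O:5].CC(C)[NH:3][CH3:4]`

`[CH3:8][OH:5].Fc1ccccc1[N:3]=[CH2:4]>>[CH2:8]=[O:5].Fc1ccccc1[NH:3][CH3:4]`

Taken from left to right as drawn, the one reaction is an uncatalysed transfer of two hydrogens from an alcohol to an imine and so is the other.

The single change between the two structures stands on N3: the isopropyl member has an isopropyl group there, the 2-fluorophenyl member a 2-fluorophenyl group. On the left-hand side of each reaction stand methanol, with C8 bonded to O5, and an imine with a double bond between N3 and C4. On the right-hand side stand formaldehyde and a secondary amine in which C4 is the carbon of a methyl group on N3. The right-hand side has two bonds that the left-hand side lacks, H8-C4 and H5-N3, and two bonds of the left-hand side are gone, H8-C8 and O5-H5. C4-N3 drops to a single bond, and C8-O5 rises to a double bond. On both sides of both reactions the changed group is bonded directly to N3, one of the atoms whose bonds change, through its central carbon in the isopropyl member and through a ring carbon in the 2-fluorophenyl member. The fluorine of the 2-fluorophenyl group is bonded to the ring carbon adjacent to that attachment point, further off from N3. C4 lies on the other side of N3 from the group. C8 and O5 belong to the other molecule on each side.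

The four numbers rest on the structures optimised at B3LYP-D3(BJ)/def2-SVP; the reaction energies compared are electronic ones, for the gas phase; reaction energies are ranked with their signs, the more negative being the lower, and not ranked at 1.0 kcal/mol or less apart; one definition serves both members: right-hand side less left-hand side, taken between the separate, relaxed molecules of the two sides.

At M06-2X/def2-TZVP, -0.9 kcal/mol is computed as the reaction energy of the isopropyl member, -7.5 kcal/mol as that of the 2-fluorophenyl member; the two differ by 6.6 kcal/mol, with the 2-fluorophenyl member the lower.

Taken at ωB97M-V/def2-TZVP, the reaction energy is -2.0 kcal/mol in the isopropyl member's case and -8.5 kcal/mol in the 2-fluorophenyl member's; the difference comes to 6.5 kcal/mol, and the lower value belongs to the 2-fluorophenyl member.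

The difference, the 2-fluorophenyl member's reaction energy less the isopropyl member's, is what a formal exchange would cost or give: the 2-fluorophenyl member's reaction forwards together with the isopropyl member's backwards.

From M06-2X/def2-TZVP to ωB97M-V/def2-TZVP, -1.1 kcal/mol is the shift of the isopropyl member's reaction energy and -1.0 kcal/mol that of the 2-fluorophenyl member's; the difference was -6.6 kcal/mol and becomes -6.5 kcal/mol: a change of 0.1 kcal/mol.

The count for this class covers 166 pairs built from 154 reactions: by size, reaction energies shift by 1.2 kcal/mol in the median and differences change by 0.2 kcal/mol; eight in ten differences change by no more than 0.3 kcal/mol; a lower member is named at M06-2X/def2-TZVP in 117 pairs; at ωB97M-V/def2-TZVP that member stays lower in 114, gives way in none, and the call is too close in 3; that count includes this pair.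

If a further pair from the class is to be judged, estimate the difference at ωB97M-V/def2-TZVP by the one at M06-2X/def2-TZVP; eight times out of ten the two lie within 0.3 kcal/mol; the lower member stays the lower in 114 of 117 pairs that can be ranked; one reaction energy alone shifts by 1.2 kcal/mol in the median, at least double the 0.2 kcal/mol of a difference; agreement between the two settings is counted; the accuracy of either level is a separate matter.

This pair: a change of 0.1 kcal/mol in the difference, within the 0.3 kcal/mol that covers eight pairs in ten; and the 2-fluorophenyl member keeps the lower reaction energy from M06-2X/def2-TZVP to ωB97M-V/def2-TZVP.

How often such an estimate holds was counted on some computed cases of the class; for further cases it may hold less often.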